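The forecaster's first thought on seeing `CC/[N:2]=[C:9](\CC(=O)OC)[N:4](C)[C:7](C)=O>>CC[N:2](/[C:9](CC(=O)OC)=[N:4]/C)[C:7](C)=O` was that the lone pair of N2 should attack the carbonyl carbon C7. As drawn, from left to right, this step is a 1,3-shift of an acyl group between the two nitrogens of an amidine.

Draw it out and the bookkeeping is short. On the left, N2 carries the ethyl group and a double bond to C9, while N4 carries the methyl group and the acetyl group, whose carbonyl carbon is C7. C9 also bears a side chain that ends in the ester group, and that chain stays put on both sides of the arrow. On the right, the acetyl group stands on N2 next to the ethyl group, while N4 keeps its methyl group and has the double bond to C9. So C7-N2 forms, C7-N4 breaks, N4-C9 rises to a double bond and C9-N2 drops to a single bond.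

The forecaster thought the two sides close to equal in energy, with ethyl on one nitrogen and methyl on the other as the one small difference. The exchange should then be close to degenerate, and the transition state should be central. Both bonds at C7 should be well stretched compared with a normal amide bond, and they should be close in length. The forecaster expected the forming C7-N2 to be a little longer than the breaking C7-N4, because the product side would carry the larger ethyl group next to the acetyl. The forecaster reasoned that the barrier would come from closing the ring of N2, C9, N4 and C7 and from twisting the amide out of conjugation at C7. It reasoned that the imine nitrogen would pay back part of that cost as a good nucleophile pushed by the second nitrogen.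

Now the calculation, bonds first. The optimised structures show C7-N4 at 1.40 Å at the reactant end of the path and C7-N2 at 1.40 Å at the product end of the path. The incoming nitrogen is held with C7-N2 at 1.75 Å at the transition state. The forecast of 1.92 Å for C7-N2 is 0.17 Å longer than the calculated value. The departing nitrogen stands with C7-N4 at 1.70 Å. The forecast of 1.88 Å for C7-N4 is 0.18 Å longer than the calculated value. The motion across the top of the climb comes as a single imaginary frequency of 280i cm-1. Of the stretching of the two forming and breaking bonds in the imaginary mode, C7-N2 makes up 59%.

One convention before the bonds are weighed: bond orders are Wiberg bond orders in the IAO basis and charges are IAO charges, at B3LYP-D3(BJ)/def2-SVP. The two bonds at C7 stand with a C7-N2 bond order of 0.55 at the transition state and a C7-N4 bond order of 0.61. Across the amidine, the calculation has an N4-C9 bond order of 1.41 and a C9-N2 bond order of 1.45.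

A look at the charges comes next. C7 has a charge of 0.43 e on C7 at the reactant end of the path and then a charge of 0.45 e on C7 at the transition state. N2 has a charge of -0.30 e on N2 at the reactant end of the path and then a charge of -0.25 e on N2 at the transition state. N4 has a charge of -0.18 e on N4 at the reactant end of the path and then a charge of -0.23 e on N4 at the transition state.

How far has the exchange gone at the top? C7-N2 has covered 49% of the way to its product bond order, and C7-N4 has covered 46% of the way to its product bond order. On average the two forming and breaking bonds stand at 47% of their change in bond order. The step carries a synchronicity of 0.97 at the transition state. The blind forecast that the transition state would be central holds: the saddle point is central.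

Energy comes at the end of this reading. Energies are given in free energy (low modes after Grimme, 1 atm) at ωB97M-V/def2-TZVP//B3LYP-D3(BJ)/def2-SVP in the gas phase, unless something else is named, and a barrier is counted from the reactant at its lowest located minimum. For the two sides of the arrow, the calculation has a reaction energy in free energy (low modes after Grimme, 1 atm) between the separate, relaxed molecules of the two sides at ωB97M-V/def2-TZVP//B3LYP-D3(BJ)/def2-SVP in the gas phase that comes to -0.8 kcal/mol.

The surroundings deserve a word before the height itself. Going from the gas phase to a conductor-like polarizable continuum model of toluene at B3LYP-D3(BJ)/def2-SVP, in electronic energy, lowers the barrier, counted from the reactant at its lowest located minimum, by 1.5 kcal/mol. Going from the gas phase to a conductor-like polarizable continuum model of acetonitrile at B3LYP-D3(BJ)/def2-SVP, in electronic energy, lowers the barrier, counted from the reactant at its lowest located minimum, by 2.8 kcal/mol.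

Now the climb itself. On the geometries optimised at B3LYP-D3(BJ)/def2-SVP, the saddle point's and those of the minima on both sides, the barrier in free energy (low modes after Grimme, 1 atm) above the reactant at its lowest located minimum in the gas phase comes to 31.3 kcal/mol at B3LYP-D3(BJ)/def2-SVP, 31.1 kcal/mol at B3LYP/6-31G(d), 31.4 kcal/mol at B3LYP-D3(BJ)/6-31G(d), 34.3 kcal/mol at M06-2X/def2-TZVP and 32.3 kcal/mol at ωB97M-V/def2-TZVP. The blind forecast of 27.0 kcal/mol for the barrier in free energy (low modes after Grimme, 1 atm) above the reactant at its lowest located minimum at ωB97M-V/def2-TZVP//B3LYP-D3(BJ)/def2-SVP in the gas phase lies 5.3 kcal/mol under the calculated value.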